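`C/[CH:6]=[CH:5]\[CH2:8][O:7]/[CH:2]=[CH:3]/C(F)(F)F`

Two bonds carry this rearrangement: C3-C6 forms and O7-C8 breaks. The starting material is `C/[CH:6]=[CH:5]\[CH2:8][O:7]/[CH:2]=[CH:3]/C(F)(F)F`, an ether in which O7 joins the methylene carbon C8 on one side to the alkene carbon C2 on the other. C3, next to C2, bears the trifluoromethyl group; C6, at the end of the other alkene, bears a methyl group. The product is `C[C@@H:6]([CH:5]=[CH2:8])[C@H:3](C(F)(F)F)[CH:2]=[O:7]`. Reading one drawing against the other, the remaining four bonds of the chain all change as well. C2-O7 rises to a double bond, which gives the aldehyde. C8-C5 rises to a double bond, which gives the vinyl group. C3-C2 drops to a single bond, and C5-C6 drops to a single bond. C3 and C6 both end up as stereocentres, side by side.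

At the saddle point the reacting atoms C2, C3, C6, C5, C8 and O7 form a ring of six atoms, and the optimised structure has it as a chair. The saddle point and the minima on both sides were optimised at B3LYP-D3(BJ)/def2-SVP in the gas phase; every other level named below is a single point on those geometries.

What a chemist wants to know next is plain. How high is the barrier, and what does the reaction give back? And how far does the answer depend on the level that is asked?

A word on conventions: unless something else is named, an energy here is an electronic energy at B3LYP-D3(BJ)/def2-SVP in the gas phase, and a barrier is counted from the reactant at its lowest located minimum. For the step as optimised, the calculation finds a barrier in electronic energy above the reactant at its lowest located minimum at B3LYP-D3(BJ)/def2-SVP in the gas phase that comes to 26.7 kcal/mol. Across the step it returns a reaction energy in electronic energy between the separate, relaxed molecules of the two sides at B3LYP-D3(BJ)/def2-SVP in the gas phase that comes to -12.3 kcal/mol.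

Now the other basis set with the same functional. In electronic energy in the gas phase, the change from B3LYP-D3(BJ)/def2-SVP to B3LYP-D3(BJ)/6-31G(d)//B3LYP-D3(BJ)/def2-SVP lowers the barrier, counted from the reactant at its lowest located minimum, by 1.6 kcal/mol. The reaction energy there is a reaction energy in electronic energy between the separate, relaxed molecules of the two sides at B3LYP-D3(BJ)/6-31G(d)//B3LYP-D3(BJ)/def2-SVP in the gas phase that comes to -12.8 kcal/mol.

Next come the two remaining levels. In electronic energy in the gas phase, the change from B3LYP-D3(BJ)/def2-SVP to ωB97M-V/def2-TZVP//B3LYP-D3(BJ)/def2-SVP raises the barrier, counted from the reactant at its lowest located minimum, by 6.1 kcal/mol. Its companion number is a reaction energy in electronic energy between the separate, relaxed molecules of the two sides at ωB97M-V/def2-TZVP//B3LYP-D3(BJ)/def2-SVP in the gas phase that comes to -12.8 kcal/mol. In electronic energy in the gas phase, the change from B3LYP-D3(BJ)/def2-SVP to ωB97X-D/def2-TZVP//B3LYP-D3(BJ)/def2-SVP raises the barrier, counted from the reactant at its lowest located minimum, by 6.8 kcal/mol. For the whole step this calculation has a reaction energy in electronic energy between the separate, relaxed molecules of the two sides at ωB97X-D/def2-TZVP//B3LYP-D3(BJ)/def2-SVP in the gas phase that comes to -12.1 kcal/mol.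

Set side by side for anyone who quotes a barrier for this rearrangement: on the geometries optimised at B3LYP-D3(BJ)/def2-SVP, the saddle point's and those of the minima on both sides, the barrier in electronic energy above the reactant at its lowest located minimum in the gas phase comes to 26.7 kcal/mol at B3LYP-D3(BJ)/def2-SVP, 25.1 kcal/mol at B3LYP-D3(BJ)/6-31G(d), 32.7 kcal/mol at ωB97M-V/def2-TZVP and 33.5 kcal/mol at ωB97X-D/def2-TZVP.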